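On seeing `c1c2c(oc(=O)[c:6]([c:8]2[O-:7])C(/C=C/c2cccc(OC)c2)=O)cc(c1C)C.[CH3:1][Br:3]>>c1cc(OC)cc(/C=C/C(=O)[c:6]2[c:8](c3c(cc(C)c(C)c3)oc2=O)[O:7][CH3:1])c1.[Br-:3]`, the forecaster pictured O7 attacking C1 with bromide leaving. The step is an SN2 attack on an alkyl halide by an aryloxide.

What has to be known here? One question is how ready O7 is to attack. The drawing shows O7 on C8 with a formal negative charge, C8 joined to C6, and C6 bearing both the lactone carbonyl and the ketone of the side chain. It also shows two methyl groups on the benzene ring and a methoxy group on the other aryl ring, and no bond to these changes as drawn. In the product O7 bears the methyl group and bromide stands alone as an ion.

The forecaster judged O7 a weak nucleophile. It reasoned that the charge on O7 was spread through C8 and C6 into those two carbonyl groups. What would methylation cost? Methylation should localise that charge, and much of the delocalisation energy should be lost on the climb. And the leaving group? The forecaster mistakenly argued that bromide, in fact a good leaving group, would be a poor one. It concluded that the barrier should stand above that of a simple alkoxide or phenoxide. With a weak nucleophile the forecaster expected a transition state central to slightly late. From that it guessed one length for the breaking C1-Br3 and one for the forming O7-C1.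

Those are claims about one picture, and each needs a number. The neural network potential OrbMol v2 gave energies and coordinates. Barriers count from the partners' complex, as gas-phase free energy (low modes treated after Grimme, 1 atm and 298 K), except where stated.

How high, then, is the climb? The step costs a barrier of 24.2 kcal/mol. The blind guess of 20.0 kcal/mol for the barrier was 4.2 kcal/mol too low. The barrier belongs to one starting conformer.

A barrier says nothing of geometry. What does the transition state look like? Its geometry has O7-C1-Br3 at 176° in the transition state. How far have the bonds changed there? GFN2-xTB gave charges and Wiberg bond orders. The saddle point shows O7-C1 with a bond order of 0.45 at the transition state and C1-Br3 with a bond order of 0.42. What of the two bonds behind the oxygen? Then come C8-O7 with a bond order of 1.33 and C6-C8 with a bond order of 1.36. Where does the charge go? The substrate has given up charge at the saddle point, and the bromomethane has taken up charge at the saddle point.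

That leaves the lengths, and each needs its reference. On the bromine side the calculation shows C1-Br3 of length 1.96 Å in the path's first minimum, against a C1-Br3 distance of 2.56 Å at the transition state. The guess of 2.40 Å for C1-Br3 ended up 0.16 Å too short. On the oxygen side the optimised structures have O7-C1 at 1.45 Å at the end of the path, against an O7-C1 distance of 1.86 Å in the transition structure. The guess of 2.00 Å for O7-C1 ended up 0.14 Å too long. The potential aims to copy ωB97M-V in def2-TZVPD.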